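I start with what is drawn. The reactant `C1CC[C:4]2(C1)[O:5][O:3][O:9][CH2:7]2` holds two rings that share one atom, C4. One ring is a five-membered carbocycle. The other is a five-membered ring made of C4, O5, O3, O9 and C7. Three oxygens stand in a row there: O5 on C4, O3 in the middle, O9 on the methylene carbon C7. C4 carries no hydrogen; all four of its neighbours are ring atoms.

Now the products. I see `C1CC[C:4](=[O:5])C1`, which keeps the carbocycle and has C4 and O5. I see `[O+:9]([O-:3])=[CH2:7]`, which keeps C7, O9 and O3, with a formal plus on O9 and a formal minus on O3. So the oxygen ring is split into two fragments. C7-C4 breaks. O3-O5 breaks. O5-C4 rises to a double bond. C7-O9 rises to a double bond. The bond between O3 and O9 stays in place.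

The saddle point and the minima on both sides were optimised at B3LYP-D3(BJ)/def2-SVP. Each other level is a single point on those structures.

What is open? How high is the barrier at the geometry's own level? What do the other levels give for it? By how much does each differ from the geometry's own level?

I need a convention before any energy: unless something else is named, an energy here is an electronic energy at B3LYP-D3(BJ)/def2-SVP in the gas phase, and a barrier is counted from the reactant at its lowest located minimum. For the ring opening the calculation gives a barrier of 19.3 kcal/mol in electronic energy above the reactant at its lowest located minimum at B3LYP-D3(BJ)/def2-SVP in the gas phase.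

I take the other levels by name, one after another. Next on my list stands a barrier of 23.6 kcal/mol in electronic energy above the reactant at its lowest located minimum at PBE0-D3(BJ)/def2-SVP//B3LYP-D3(BJ)/def2-SVP in the gas phase. With the other basis set I note a barrier of 24.8 kcal/mol in electronic energy above the reactant at its lowest located minimum at PBE0-D3(BJ)/def2-TZVP//B3LYP-D3(BJ)/def2-SVP in the gas phase. Then comes a barrier of 30.5 kcal/mol in electronic energy above the reactant at its lowest located minimum at M06-2X/def2-TZVP//B3LYP-D3(BJ)/def2-SVP in the gas phase. The fifth entry is a barrier of 25.5 kcal/mol in electronic energy above the reactant at its lowest located minimum at ωB97X-D/def2-TZVP//B3LYP-D3(BJ)/def2-SVP in the gas phase.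

Now the reaction energies, same order. At the geometry's own level I find a reaction energy in electronic energy between the separate, relaxed molecules of the two sides at B3LYP-D3(BJ)/def2-SVP in the gas phase that comes to 0.6 kcal/mol. I write down a reaction energy in electronic energy between the separate, relaxed molecules of the two sides at PBE0-D3(BJ)/def2-SVP//B3LYP-D3(BJ)/def2-SVP in the gas phase that comes to 6.8 kcal/mol. Beside it goes a reaction energy in electronic energy between the separate, relaxed molecules of the two sides at PBE0-D3(BJ)/def2-TZVP//B3LYP-D3(BJ)/def2-SVP in the gas phase that comes to 4.0 kcal/mol. Then I have a reaction energy in electronic energy between the separate, relaxed molecules of the two sides at M06-2X/def2-TZVP//B3LYP-D3(BJ)/def2-SVP in the gas phase that comes to 3.7 kcal/mol. The list closes with a reaction energy in electronic energy between the separate, relaxed molecules of the two sides at ωB97X-D/def2-TZVP//B3LYP-D3(BJ)/def2-SVP in the gas phase that comes to -0.3 kcal/mol.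

Now the shifts of the barrier, again in that order. Going from B3LYP-D3(BJ)/def2-SVP to PBE0-D3(BJ)/def2-SVP//B3LYP-D3(BJ)/def2-SVP, in electronic energy in the gas phase, raises the barrier, counted from the reactant at its lowest located minimum, by 4.3 kcal/mol. Going from B3LYP-D3(BJ)/def2-SVP to PBE0-D3(BJ)/def2-TZVP//B3LYP-D3(BJ)/def2-SVP, in electronic energy in the gas phase, raises the barrier, counted from the reactant at its lowest located minimum, by 5.5 kcal/mol. Going from B3LYP-D3(BJ)/def2-SVP to M06-2X/def2-TZVP//B3LYP-D3(BJ)/def2-SVP, in electronic energy in the gas phase, raises the barrier, counted from the reactant at its lowest located minimum, by 11.2 kcal/mol. Going from B3LYP-D3(BJ)/def2-SVP to ωB97X-D/def2-TZVP//B3LYP-D3(BJ)/def2-SVP, in electronic energy in the gas phase, raises the barrier, counted from the reactant at its lowest located minimum, by 6.2 kcal/mol.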